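A forecaster looking at the two reactants would first note a reactive heteroatom dipole on one side and an essentially unactivated alkene on the other. The step as drawn is `CCC[C:5]#[N+:8][S-:2].C[CH:6]=[CH2:1]>>CCC[C:5]1=[N:8][S:2][CH2:1][C@@H:6]1C`. As drawn, from left to right, this step is a 1,3-dipolar cycloaddition of a nitrile sulfide to an alkene. Partner A is `CCC[C:5]#[N+:8][S-:2]`, which bears S2, C5 and N8, and partner B is `[CH2:1]=[CH:6]C`, which bears C1 and C6. In partner A a propyl group stands on C5, C5 is triple-bonded to N8, and the formal charges are positive on N8 and negative on S2. In partner B a methyl group stands on C6, which is double-bonded to the terminal C1. The product `CCC[C:5]1=[N:8][S:2][CH2:1][C@@H:6]1C` is a five-membered ring. Its ring runs from C5 through N8, S2, C1 and C6 back to C5. Bonds C5-C6 and S2-C1 form, while C5-N8 drops to a double bond and C6-C1 drops to a single bond. The propyl group stays on C5 and the methyl group stays on C6. As drawn, C6 carries one hydrogen and is a stereocentre of the product.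

From these structures the forecaster reasoned that the reactive dipole should keep the electronic barrier in check despite the unactivated alkene. It reasoned that the loss of translational and rotational freedom in a bimolecular addition should add an entropic penalty at room temperature. The propyl group on C5 was thought to be an unremarkable substituent that should neither raise nor lower the barrier much. The forecaster expected the carbon-carbon bond to be the shorter forming bond at the transition state. It expected S2-C1 to be the longer one on account of the size of sulfur. The forecaster expected both forming distances to remain far from their final values and the two partners to be only slightly distorted, so it concluded that the transition state should lie early on the path.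

The energy of the step is the first question for the calculation. What follows is free energy (low modes after Grimme, 1 M) at ωB97M-V/def2-TZVP on geometries from B3LYP-D3(BJ)/def2-SVP in the gas phase wherever nothing else is named, with each barrier counted from the separated molecules. The path runs in one stage, and it carries a barrier in electronic energy above the separated molecules at B3LYP-D3(BJ)/def2-SVP in the gas phase that comes to 6.1 kcal/mol. The saddle point demands 15.3 kcal/mol of electronic energy to distort partner A into its transition-state shape at B3LYP-D3(BJ)/def2-SVP in the gas phase and 5.5 kcal/mol of electronic energy to distort partner B into its transition-state shape at B3LYP-D3(BJ)/def2-SVP in the gas phase. The same structure holds an electronic interaction energy of -14.8 kcal/mol between the two distorted partners at the transition state at B3LYP-D3(BJ)/def2-SVP in the gas phase. The barrier in free energy (low modes after Grimme, 1 M) above the separated molecules in the gas phase, always with the saddle point and the minima on both sides as optimised at B3LYP-D3(BJ)/def2-SVP, comes to 18.0 kcal/mol at B3LYP-D3(BJ)/def2-SVP, 26.3 kcal/mol at B3LYP/6-31G(d), 18.1 kcal/mol at B3LYP-D3(BJ)/6-31G(d), 20.4 kcal/mol at B3LYP-D3(BJ)/def2-TZVP and 22.6 kcal/mol at ωB97M-V/def2-TZVP. The blind forecast of 18.0 kcal/mol for the barrier in free energy (low modes after Grimme, 1 M) above the separated molecules at ωB97M-V/def2-TZVP//B3LYP-D3(BJ)/def2-SVP in the gas phase came out 4.6 kcal/mol too low. Across the whole step the calculation gives a reaction energy of -34.0 kcal/mol in free energy (low modes after Grimme, 1 M) between the separate, relaxed molecules of the two sides at ωB97M-V/def2-TZVP//B3LYP-D3(BJ)/def2-SVP in the gas phase.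

Geometry comes next. The finished ring serves as the reference for the forming bonds, with a C5-C6 distance of 1.53 Å at the product end of the path and an S2-C1 distance of 1.85 Å. The optimised saddle point has a C5-C6 distance of 2.24 Å at the transition state. The forecast of 2.25 Å for C5-C6 came out 0.01 Å too long, which counts as a hit. For the sulfur contact the same structure has an S2-C1 distance of 2.73 Å. The forecast of 2.60 Å for S2-C1 came out 0.13 Å too short, which counts as a hit.

The electronic structure of the saddle point is the next question. The bond orders are of Wiberg's kind, in the IAO basis and the charges are IAO charges, at B3LYP-D3(BJ)/def2-SVP. The bond order of C5-C6 at the transition state, 0.28, and that of S2-C1, 0.27, are about the same. The saddle point also shows a C5-N8 bond order of 2.18 at the transition state and a C6-C1 bond order of 1.65. On sulfur the calculation records a charge of -0.14 e on S2 at the reactant end of the path and then a charge of 0.00 e on S2 at the transition state. The terminal alkene carbon has a charge of -0.30 e on C1 at the reactant end of the path and a charge of -0.28 e on C1 at the transition state. Counted over whole partners, the saddle point has a net charge of 0.01 e on partner A at the transition state and a net charge of -0.01 e on partner B at the transition state. C5-C6 has made 29% of its change in bond order at the transition state, and S2-C1 has made 28% of its change in bond order. On average the two forming bonds stand at 28% of their change in bond order. The blind forecast that the transition state would be early holds: the transition state is early.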